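The ring in which the bonds change has five atoms, and the reaction as drawn shows them: `CC(=O)[C:3]#[N+:7][N-:2]C.c1ccc([C:1]#[CH:6])nc1>>CC(=O)[c:3]1[n:7][n:2](C)[c:1](-c2ccccn2)[cH:6]1`. C3, N7 and N2 belong to `C[N-:2][N+:7]#[C:3]C(C)=O`; C1 and C6 belong to `[CH:6]#[C:1]c1ccccn1`. C3 carries the acetyl group and N2 the methyl group, with a formal positive charge on N7 and a formal negative charge on N2. C1 carries the pyridine ring, joined through the ring carbon next to the ring nitrogen, and C6 carries the terminal hydrogen. As drawn, from left to right, this step is a 1,3-dipolar cycloaddition of a nitrile imine to an alkyne.

Two bonds form, C3-C6 and N2-C1, and they close the ring. N7 keeps its two neighbours, C3 and N2. C3-N7 and C6-C1 are drawn as triple bonds on the left and as ring bonds on the right. The drawn product therefore has the hydrogen-bearing C6 joined to C3, which holds the acetyl group, and the methyl-bearing N2 joined to C1, which holds the pyridine ring. The acetyl group and the pyridine ring stand outside the ring of five.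

With the atoms placed, the path can be followed from the reactant end. The setting, unless another is named: electronic energy, B3LYP-D3(BJ)/def2-SVP, the gas phase, with a barrier measured from the complex of the two partners. Bond orders are Wiberg bond orders in the IAO basis.

Where on the path does the transition state lie? The transition state comes at 13% of the stretch of the path in which the bonds change. How high does that saddle point stand? The calculation finds a barrier of 9.6 kcal/mol in electronic energy above the complex of the two partners at B3LYP-D3(BJ)/def2-SVP in the gas phase. Beside it stands a barrier of 11.7 kcal/mol in electronic energy above the complex of the two partners at ωB97M-V/def2-TZVP//B3LYP-D3(BJ)/def2-SVP in the gas phase. How far have the bond changes come at the saddle point? Judged by how far the bond changes have come at the transition state, 12% on average (under 40% early, over 60% late), the transition state is early; the per cent of the stretch says where it lies on the way, which is another measure.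

The atoms to read next are C3 and C6, then N2 and C1. The point at 25% of the stretch of the path in which the bonds change has an electronic energy at B3LYP-D3(BJ)/def2-SVP in the gas phase of 7.0 kcal/mol above the complex of the two partners, with 2.03 Å for C3-C6 (bond order 0.44), 2.60 Å for N2-C1 (0.19). Do the two new bonds change together or one after the other? Along the path C3-C6 changes before N2-C1. C3-C6 reaches half of its change at 34% of the stretch of the path in which the bonds change, and N2-C1 reaches half of its change at 64% of that stretch. Along the path the bonds change in one stage.

The same four atoms, C3, C6, N2 and C1, are the ones to read at the next point of the path. The point at 75% of the stretch of the path in which the bonds change has an electronic energy at B3LYP-D3(BJ)/def2-SVP in the gas phase of 47.9 kcal/mol below the complex of the two partners, with 1.47 Å for C3-C6 (bond order 1.12), 1.91 Å for N2-C1 (0.78). The path goes on beyond the point at 75% of that stretch: the energy there is still 60.7 kcal/mol above the minimum at the product end of the path. The calculation finds a reaction energy of -108.6 kcal/mol in electronic energy between the minima at the two ends of the path at B3LYP-D3(BJ)/def2-SVP in the gas phase.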